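`CC(=O)OC[C:4](=[O:9])[CH:3]=[C:5]=[O:8].[CH:10]#[CH:2]>>CC(=O)OC[c:4]1[o:9][cH:10][cH:2][c:5](=[O:8])[cH:3]1`

`c1cncc([C:4]([CH:3]=[C:5]=[O:8])=[O:9])c1.[CH:10]#[CH:2]>>c1cncc(-[c:4]2[cH:3][c:5](=[O:8])[cH:2][cH:10][o:9]2)c1`

The two reactions shown share their class: either one, taken from left to right as drawn, is a [4+2] cycloaddition of an alpha-oxoketene with an alkyne to a 4H-pyran-4-one.

The acetoxymethyl member and the 3-pyridyl member share one reacting framework. On the left-hand side of each stand two molecules: an alpha-oxoketene, in which C4 carries O9 as a ketone oxygen and is joined through C3 to the ketene carbon C5 with its oxygen O8, and the alkyne, whose two carbons are C10 and C2. On the right-hand side of each stands one molecule, which holds a six-membered ring with an oxygen in it. Its ring atoms, in sequence, are O9, C10, C2, C5, C3 and C4, and O8 stands on C5 as a carbonyl oxygen. Two new bonds are present there: O9-C10 forms, and C5-C2 forms. O9-C4 drops to a single bond, C3-C5 drops to a single bond, C4-C3 rises to a double bond, and the triple bond C10-C2 is a double bond on the right-hand side. No bond of the left-hand side is gone altogether. The one group changed is the group on C4: the acetoxymethyl member has an acetoxymethyl group there, bound through its methylene carbon, and the 3-pyridyl member a 3-pyridyl group, bound through a ring carbon. On both sides of each reaction this group stands directly on C4, an atom whose bonds change.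

The reaction energies compared are electronic ones, from the single level B3LYP-D3(BJ)/def2-SVP; right-hand side less left-hand side, taken between the separate, relaxed molecules of the two sides: that is either member's reaction energy; in the solvent model no structure is relaxed again: reactants and products stand as optimised in the gas phase; lower means further towards the negative; at 1.0 kcal/mol or less apart, two reaction energies are too close to call.

Taken in the gas phase, the reaction energy is -61.4 kcal/mol in the acetoxymethyl member's case and -63.9 kcal/mol in the 3-pyridyl member's; the 3-pyridyl member's reaction energy is the lower of the two, by 2.5 kcal/mol.

In a conductor-like polarizable continuum model of acetonitrile the acetoxymethyl member shows a reaction energy of -61.0 kcal/mol, the 3-pyridyl member one of -63.3 kcal/mol: the 3-pyridyl member is lower in reaction energy by 2.3 kcal/mol.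

The 3-pyridyl member's reaction energy less the acetoxymethyl member's equals the energy of an exchange on paper, in which the 3-pyridyl member's reaction runs forwards and the acetoxymethyl member's backwards.

The shifts from the gas phase to the conductor-like model of acetonitrile are +0.4 kcal/mol (the acetoxymethyl member) and +0.6 kcal/mol (the 3-pyridyl member); the difference between the two changes by 0.2 kcal/mol, from -2.5 kcal/mol to -2.3 kcal/mol.

Within the class (333 counted pairs from 229 reactions), one reaction energy shifts by 0.9 kcal/mol and a pair's difference by 0.4 kcal/mol (median sizes); in eight pairs out of ten the difference changes by 1.1 kcal/mol at most; for the 217 pairs that can be ranked in the gas phase, the ranking in the conductor-like model of acetonitrile is the same in 196, reversed in 1 and too close to call in 20; that count includes this pair.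

Given a further pair from this class, estimate the difference in the conductor-like model of acetonitrile by the one in the gas phase; eight times out of ten the two lie within 1.1 kcal/mol; in 196 of the 217 ranked pairs the lower member stays the same; one reaction energy alone shifts by 0.9 kcal/mol in the median, at least double the 0.4 kcal/mol of a difference; the accuracy of the continuum model is not what these counts test.

In this pair the difference changes by 0.2 kcal/mol, within the rule's 1.1 kcal/mol; in the gas phase as in the conductor-like model of acetonitrile, the lower reaction energy belongs to the 3-pyridyl member.

How often such an estimate holds was counted on some computed cases of the class; for further cases it may hold less often.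

B3LYP-D3(BJ)/def2-SVP puts the gas-phase reaction energies too low: on the same geometries ωB97M-V/def2-TZVP gives -56.4 kcal/mol for the acetoxymethyl member and -56.4 kcal/mol for the 3-pyridyl member. By those values the two reaction energies are too close to rank. In acetonitrile, by the same solvent shifts as above, they become -56.0 kcal/mol for the acetoxymethyl member and -55.8 kcal/mol for the 3-pyridyl member, so there the two reaction energies are too close to rank.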